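The reaction `C/[N:3]=[C:7](C)/[CH:1]=[C:8](/C)[O:6][C:2](=O)c1ccoc1>>C[N:3](/[C:7](C)=[CH:1]\[C:8](C)=[O:6])[C:2](=O)c1ccoc1` starts from an open chain with a reacting heteroatom at each end. N3 bears a methyl group and is doubly bonded to C7, which bears a second methyl group. C7 is singly bonded to C1, a carbon with one hydrogen, and C1 is doubly bonded to C8. C8 bears a third methyl group and O6. O6 is singly bonded to C2, the carbonyl carbon of an ester group, and C2 also carries a doubly bonded oxygen and a furan ring, attached through a ring carbon that is not adjacent to the ring oxygen. The molecule is an imine at one end and an enol ester at the other, with the three carbons C7, C1 and C8 between N3 and O6. The acyl group moves across this chain: the new bond N3-C2 forms and O6-C2 breaks. Within the chain, C7-C1 rises to a double bond and C8-O6 rises to a double bond, and N3-C7 drops to a single bond and C1-C8 drops to a single bond. In the product, N3 is an amide nitrogen bonded to C2, and O6 is the ketone oxygen on C8.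

Of this reaction's class 36 reactions are computed by us and summarised on a card (the numbers of one class's reactions, counted together); each is, as drawn, a 1,5-shift of an acyl group from oxygen to nitrogen; they all start from a 3-(methylimino)prop-1-enyl carboxylate, carbonate, carbamate or thiocarbonate, a 3-(methylimino)prop-1-enyl acetate with a group at position 2, a 3-iminoprop-1-enyl acetate with a carbon group other than methyl on nitrogen, or a 3-(methylimino)prop-1-enyl carboxylate with methyl at position 1 (the carbon that bears oxygen) and a carbon group at position 3 (the imine carbon). Measured from the minimum at the reactant end of the path, every barrier here is an electronic energy at ωB97M-V/def2-TZVP//B3LYP-D3(BJ)/def2-SVP in the gas phase. The card's barriers have a median of 10.2 kcal/mol; eight of ten lie between 7.3 kcal/mol and 15.5 kcal/mol. On its own members, one left out at a time, the card's estimate errs by 2.1 kcal/mol on the mean and stays within two kcal/mol for 58% of them. Without this reaction in the count the card's median, its estimate, is 10.3 kcal/mol. This reaction's barrier from the calculation itself is 8.1 kcal/mol. Of the card's barriers eight in ten fill a range, and this one lies inside it. The estimate came out 2.2 kcal/mol too high, a miss about as large as the card's mean error of 2.1 kcal/mol. At the saddle point, N3-C2: between 1.83 Å and 1.88 Å in eight of ten of the card's reactions, 1.84 Å by the card's estimate, 1.84 Å in the calculation; O6-C2: between 1.50 Å and 1.60 Å in eight of ten of the card's reactions, 1.55 Å by the card's estimate, 1.52 Å in the calculation.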